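`[O:1]=[CH2:9].C[Se:6]/[CH:8]=[O+:5]\[O-:2]`

Let me start with the ring. Five atoms take part: C8, O5 and O2 from one molecule, O1 and C9 from the other. I write the two molecules down. The small one is `[O:1]=[CH2:9]`, a carbonyl with a methylene carbon. The other is `C[Se:6]/[CH:8]=[O+:5]\[O-:2]`. It has a chain of three reacting atoms, C8, O5, O2. O5 carries the formal positive charge. O2 carries the formal negative charge. C8 also bears a hydrogen and Se6, and Se6 bears a methyl group.

The product is `C[Se:6][C@@H:8]1[O:1][CH2:9][O:2][O:5]1`. I trace its ring: C8, O1, C9, O2, O5, back to C8. So the ends of the three-atom chain have each found one end of the carbonyl.

Now I list the changes. C8-O1 forms. O2-C9 forms. Those are the two new bonds. C8-O5 drops to a single bond. O1-C9 drops to a single bond. Nothing is cut. Two molecules become one ring.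

I fix my questions. Do the bond changes come in one go, or with a pause between them? Where on the path does the transition state lie? How high is it? How do the two new bonds stand at points along the way?

Conventions come next, and I state them once. For the energies, barriers are counted from the complex of the two partners; unless something else is named they are given in electronic energy, in the gas phase, at B3LYP-D3(BJ)/def2-SVP. For the bonds, bond orders are Wiberg bond orders in the IAO basis.

I take the shape of the path. The calculation finds that along the path the bonds change in one stage. That question is closed. I move on to the top.

I locate the saddle point: the transition state comes at 38% of the stretch of the path in which the bonds change. As a verdict on its position, judged by how far the bond changes have come, the transition state is early.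

Now the height. The path's own top corresponds to a 4.9 kcal/mol barrier in electronic energy above the complex of the two partners at B3LYP-D3(BJ)/def2-SVP in the gas phase. A single-point energy on the same geometries yields a 5.1 kcal/mol barrier in electronic energy above the complex of the two partners at ωB97M-V/def2-TZVP//B3LYP-D3(BJ)/def2-SVP in the gas phase.

I walk on past the top. What I want to look at now is the pair of gaps, C8 to O1 and O2 to C9. How wide are they at the middle of the stretch, and where is the energy? In the computed path, at 50% of the stretch of the path in which the bonds change the electronic energy at B3LYP-D3(BJ)/def2-SVP in the gas phase is 3.8 kcal/mol above the complex of the two partners, with C8-O1 at 2.01 Å (bond order 0.35), O2-C9 at 1.92 Å (0.48).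

Each new bond also has a midpoint of its own, and I note both as they stand. For one, O2-C9 is half changed at 54% of the stretch of the path in which the bonds change. For the other, C8-O1 is half changed at 61% of that stretch.

One thing is left. I want to see the ring at the product end. The same two distances are what to watch, along with their bond orders and the energy of the closed ring. Near the end of the stretch, at 96% of the stretch of the path in which the bonds change the electronic energy at B3LYP-D3(BJ)/def2-SVP in the gas phase is 27.9 kcal/mol below the complex of the two partners, with C8-O1 at 1.47 Å (bond order 0.90), O2-C9 at 1.51 Å (0.89).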